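`COC(=O)[N-:6][N+:2](C)=[CH2:8].C[Se][CH:5]=[CH2:9]`

Two bonds have to be made here: C8-C5 forms and N6-C9 forms. Nothing is broken outright. The starting materials are `COC(=O)[N-:6][N+:2](C)=[CH2:8]`, which carries a formal negative charge on N6 and a formal positive charge on N2, and the vinyl selenide `C[Se][CH:5]=[CH2:9]`. In the first, C8 is a methylene end drawn with a double bond to N2, and N6 bears the methyl carbamate group. In the second, C5 carries the methylselanyl group and C9 is the unsubstituted methylene end.

As the new bonds close, C8-N2 drops to a single bond, and C5-C9 drops to a single bond as well. The product is `COC(=O)[N:6]1[N:2](C)[CH2:8][C@@H:5]([Se]C)[CH2:9]1`, a five-membered ring holding the two neighbouring nitrogens, with the selenium substituent on C5. So the substituted carbon of the alkene ends up joined to carbon, and the free methylene ends up on the carbamate nitrogen. The transition state that was located has the exo shape.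

What does a chemist want to know from this? How high is the climb? Where on the path does the transition state lie? Do the two new bonds change in one go, and how do they stand against each other at the top?

Some conventions are needed for the walk along the path. For the energies, the level is B3LYP-D3(BJ)/def2-SVP in the gas phase and the energies are given in electronic energy, unless something else is named; a barrier is counted from the complex of the two partners. For the bonding, by bond order is meant the Wiberg bond order in the IAO basis, by charge the IAO charge.

Start at the reactant end and look at the two gaps that must close, carbon to carbon and nitrogen to carbon. 1% into the stretch of the path in which the bonds change, the electronic energy at B3LYP-D3(BJ)/def2-SVP in the gas phase stands at 5.8 kcal/mol above the complex of the two partners; C8-C5 is 2.92 Å long (bond order 0.05), N6-C9 is 2.63 Å long (0.05).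

Next comes the top. In the calculation, the transition state lies at 48% of the stretch of the path in which the bonds change. The climb comes out as a 13.6 kcal/mol barrier in electronic energy above the complex of the two partners at B3LYP-D3(BJ)/def2-SVP in the gas phase. A single-point energy on the same geometry gives a 16.1 kcal/mol barrier in electronic energy above the complex of the two partners at ωB97M-V/def2-TZVP//B3LYP-D3(BJ)/def2-SVP in the gas phase.

How much of the bond change is done at that saddle point? Here judged by how far the bond changes have come, the transition state is early. How do the two new bonds compare there? The computed bond orders say that C8-C5 and N6-C9 are about equally far along at the transition state. Each new bond also has its own midpoint on the path: C8-C5 reaches half of its change at 57% of the stretch of the path in which the bonds change, and N6-C9 reaches half of its change at 60% of that stretch. As for the overall course, along the path the bonds change in one stage.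

What is left is the product end. The things to look at there are the same two distances, now set against ordinary single-bond lengths in a saturated ring, and the energy against the starting complex. 97% into the stretch of the path in which the bonds change, the electronic energy at B3LYP-D3(BJ)/def2-SVP in the gas phase stands at 22.7 kcal/mol below the complex of the two partners; C8-C5 is 1.62 Å long (bond order 0.94), N6-C9 is 1.66 Å long (0.87).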